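Student: If somebody had only the drawings of this formyl shift to go on, how high a barrier and what kind of transition state could they name, and how does that compare with the calculation?

Let us begin with what the forecaster could see, and what not. It had the two structures. The reactant is `[H]/[N:9]=[N:5]/[C:8](=O)[CH:7](C)[CH:6]=O`. The product is `[H]/[N:9]=[N+:5]([CH:6]=O)/[C:8]([O-])=[CH:7]/C`. It also had the list of bonds that change, and the level and medium of the calculation. It had no energy, no length, no bond order and no charge.

The drawings alone tell a good deal. In the reactant the formyl carbon C6 is bonded to C7, a carbon that also bears a methyl group and is joined to the carbonyl carbon C8. On the other side of C8 stands the azo nitrogen N5, which is doubly bonded to N9, and N9 carries a hydrogen. In the product C6 is attached to N5. So C7-C6 breaks and C6-N5 forms. The product is drawn with a positive formal charge on N5 and a negative one on the oxygen at C8, the bond from C8 to that oxygen drops to a single bond, and C7-C8 rises to a double bond.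

From these drawings the forecaster reasoned as follows. It thought that a product with separated charges would be costly without a surrounding medium, so it expected the product to lie above the reactant. The forecaster mistakenly judged the formyl group a poor migrating group, though formyl is generally a good one, and it judged N5 a weak nucleophile. It expected some help from the conjugation of the electron pair left on C7 with the carbonyl group at C8, and it thought that this help would take something off the barrier. The forecaster pictured C6 bridging C7 and N5 at the saddle point. Because it expected an energetically costly product, the forecaster concluded that the transition state should be late. On the same reasoning it guessed that the new bond to N5 would be somewhat shorter than the parting bond to C7.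

Now to the optimised saddle point, starting with its geometry. The bond from C6 to the nitrogen comes out with a C6-N5 distance of 1.67 Å at the transition state, against a C6-N5 distance of 1.46 Å at the product end of the path. On this length, the blind forecast of 1.88 Å for C6-N5 at the transition state is 0.21 Å longer than the calculated value. The old bond to carbon starts with a C7-C6 distance of 1.53 Å at the reactant end of the path, and the saddle point shows a C7-C6 distance of 2.11 Å at the transition state. The forecast of 2.05 Å for C7-C6 is 0.06 Å shorter than the calculated value and counts as a hit.

How far have the bonds come at that point? A word on terms is needed here: by bond order is meant the Wiberg bond order in the IAO basis, by charge the IAO charge, at B3LYP-D3(BJ)/def2-SVP. The calculation finds a bond order of 0.64 for C6-N5 at the transition state and a bond order of 0.39 for C7-C6. Counted as shares of the whole change, C6-N5 has made 65% of its change in bond order, and C7-C6 has made 61% of its change in bond order. As for the course of the path, along the path C6-N5 and C7-C6 change together, and the analysis assigns a synchronicity of 0.96 at the transition state. The average says where the saddle point stands between the two ends: the two forming and breaking bonds have made 63% of their change in bond order on average at the transition state. Concerning the position of the transition state, the blind forecast that the transition state would be late holds: the transition state is late.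

The two neighbouring bonds have values at the same point as well, namely a bond order of 1.77 for N5-N9 at the transition state and a bond order of 1.14 for C7-C8.

That leaves the energies, and they need a convention: the level is ωB97M-V/def2-TZVP//B3LYP-D3(BJ)/def2-SVP in the gas phase and the energies are given in electronic energy, unless something else is named; a barrier is counted from the minimum at the reactant end of the path. The step as a whole has a reaction energy of 47.3 kcal/mol in electronic energy between the minima at the two ends of the path at ωB97M-V/def2-TZVP//B3LYP-D3(BJ)/def2-SVP in the gas phase. For the height of the saddle point three functionals were tried on one set of geometries. One of them yields a 46.1 kcal/mol barrier in electronic energy above the minimum at the reactant end of the path at B3LYP-D3(BJ)/def2-SVP in the gas phase. A second one yields a 53.0 kcal/mol barrier in electronic energy above the minimum at the reactant end of the path at M06-2X/def2-TZVP//B3LYP-D3(BJ)/def2-SVP in the gas phase. The third one yields a 55.0 kcal/mol barrier in electronic energy above the minimum at the reactant end of the path at ωB97M-V/def2-TZVP//B3LYP-D3(BJ)/def2-SVP in the gas phase. Set against that number, the blind forecast of 38.0 kcal/mol for the barrier in electronic energy above the minimum at the reactant end of the path at ωB97M-V/def2-TZVP//B3LYP-D3(BJ)/def2-SVP in the gas phase lies 17.0 kcal/mol under the calculated value.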